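The first reaction on the page is `C/[CH:9]=[CH:4]\C.O=[C:5](O)[NH2:1]>>C[CH:9]([CH:4](C)[C:5](=O)O)[NH2:1]`. C9 and C4 are the two alkene carbons of the cis alkene `C/[CH:9]=[CH:4]\C`, and each carries one methyl group and one hydrogen. C5 is the carbonyl carbon of carbamic acid, `O=[C:5](O)[NH2:1]`; it also holds a hydroxyl group, and N1, the nitrogen of the amino group, is bonded straight to it. The second reaction on the page is `C/[C:3]([N:10]=[CH2:13])=[CH:12]\O.[CH4:8]>>C/[C:3](=[N:10]/[CH2:13][CH3:8])[CH2:12]O`. Here C12 is the enol carbon that bears the hydroxyl group in `C/[C:3]([N:10]=[CH2:13])=[CH:12]\O`, and C3 is the other alkene carbon, which holds a methyl group and N10. N10 is an imine nitrogen, singly bonded to C3 on one side and doubly bonded to C13 on the other. C13 is the methylene end of that imine. C8 is the carbon of methane, `[CH4:8]`, and H8 is the one hydrogen of methane that moves.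

Now the changes, read the way anyone reads a scheme. The alkene carbon C4 takes up the carbonyl carbon, and C4-C5 forms. The other alkene carbon takes up the nitrogen, and C9-N1 forms. The bond that held the amino nitrogen on the carbonyl carbon goes: C5-N1 breaks. C4-C9 drops to a single bond, and the alkene is gone. That makes two bonds formed and one broken, and C4, C5, N1 and C9 are the ring of four atoms at the transition state. The product is `C[CH:9]([CH:4](C)[C:5](=O)O)[NH2:1]`: a carboxylic acid group on C4, a free amino group on C9, and a methyl group and a hydrogen still on each of those two carbons.

The second reaction works along a chain of four atoms, C12, C3, N10 and C13, with a double bond at each end of it. Methane is opened: C8-H8 breaks. H8 goes to one end of the chain, where C12-H8 forms. The carbon goes to the other end, where C13-C8 forms. Inside the chain the double bonds shift: C12-C3 drops to a single bond, C13-N10 drops to a single bond, and C3-N10 rises to a double bond. Again two bonds form and one breaks; the three bonds that change order count in neither tally. C12, C3, N10, C13, C8 and H8 are the ring of six atoms at the transition state. The product is `C/[C:3](=[N:10]/[CH2:13][CH3:8])[CH2:12]O`: an imine between C3 and N10, an ethyl group on N10 built from C13 and C8, and a hydroxyl-bearing methylene at C12. The enol is gone, and an alcohol stands in its place.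

Lay the two schemes next to each other. Each makes one new carbon-carbon bond. In each, a single bond of one partner is opened, and the two atoms at its ends finish on two different carbons of the other partner. The bond opened is a carbon-nitrogen bond in the first reaction and a carbon-hydrogen bond in the second. The partner that gets opened is a functionalised acid in the first reaction and a bare hydrocarbon in the second. In the first scheme the hydrogens on N1, C4 and C9 all stay on their atoms. In the second scheme H8 travels from C8 to C12. Side by side, one or more of the bonds that form or break in the second reaction end at a hydrogen atom, in the first reaction none does; both start from two molecules and end as one; the two are paired because their electronic barriers lie within 5.0 kcal/mol, their heavy atoms within three, they share no molecule and are not of one class.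

Go back to the drawings and check the atoms: every atom of the starting materials turns up in the product, in the first reaction and in the second, and nothing leaves as a by-product.

Each barrier is counted from the separated molecules; all stand at ωB97M-V/def2-TZVP on geometries from B3LYP-D3(BJ)/def2-SVP in the gas phase. Zero-point and thermal terms come from a frequency calculation at B3LYP-D3(BJ)/def2-SVP, at 298.15 K. The barrier of the first reaction, kind by kind, in kcal/mol: 58.0 (electronic energy), 59.1 (with zero-point energy), 58.0 (enthalpy), 72.2 (free energy, harmonic, 1 atm), 70.4 (free energy, low modes after Grimme, 1 M). The barrier of the second reaction, kind by kind, in kcal/mol: 58.1 (electronic energy), 57.3 (with zero-point energy), 56.2 (enthalpy), 66.7 (free energy, harmonic, 1 atm), 64.9 (free energy, low modes after Grimme, 1 M). At 298.15 K a move of the standard state from 1 atm to 1 M takes 1.9 kcal/mol (RT ln 24.46) off both free-energy barriers: two molecules become one saddle point in each reaction. The low modes' treatment after Grimme moves the first reaction's barrier by +0.1 and the second's by +0.1 kcal/mol in the last step, apart from the standard state. The two barriers, within 1.0 kcal/mol of each other in electronic energy, lie 5.5 kcal/mol apart in free energy (low modes after Grimme, 1 M), the first reaction's the higher. Zero-point energy gives +1.9, the step to enthalpy 0.0, the step to free energy +3.7 and the last step 0.0 kcal/mol to the first reaction's barrier less the second's: in sum +5.6 kcal/mol, from -0.1 kcal/mol in electronic energy to +5.5 kcal/mol in free energy (low modes after Grimme, 1 M); a plus raises the first reaction's barrier against the second's. Of the four steps the step to free energy moves the gap most; that step leads in 42 of every 100 pairs of this kind (a hydrogen at the changing bonds in one reaction alone; both from two molecules to one) chosen as this one is, computed alike, in which one step leads at all. Going from enthalpy to free energy (harmonic, 1 atm) moves the first reaction's barrier by +14.2 and the second reaction's by +10.5 kcal/mol: the first reaction's step is the higher by 3.7 kcal/mol. The first reaction: translation +10.7, rotation +5.5, vibrations -2.0 kcal/mol: together the step of +14.2 kcal/mol from enthalpy to free energy (harmonic, 1 atm). The second reaction's step from enthalpy to free energy (harmonic, 1 atm), +10.5 kcal/mol, by its parts: +10.0 from translation, +2.7 from rotation, -2.2 kcal/mol from vibrations. The gap between the two steps comes from the motion of whole molecules (translation and rotation): 3.5 kcal/mol; in the vibrations the two steps differ by no more than 0.5 kcal/mol; the larger of the two differences comes from the motion of whole molecules in 82 of 100 pairs of this kind in which this step leads. As in 67 of 100 pairs of this kind, the reaction with a hydrogen among the atoms whose bonds form or break has the lower zero-point step; this share is counted over all pairs of the kind, and asks only which zero-point step is the lower.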